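Note to self, reading the two partners with no numbers in view. The nitrone `COc1ccc(/[CH:2]=[N+:6](/C)[O-:5])cc1` has its reacting carbon, C2, bearing one hydrogen and a para-methoxyphenyl group. C2 is double-bonded to N6, which bears a methyl group and the formal positive charge, and O5 on N6 has the formal negative charge. The alkyne `[CH:1]#[C:8]CF` is unsymmetrical: C1, at the end of the chain, bears a hydrogen, and C8 bears a fluoromethyl group. So the nitrone offers two ends, C2 and O5, and the alkyne offers two carbons told apart by that one group.

That leaves two ways of pairing the ends. The substituted carbon at oxygen path is drawn as `COc1ccc(/[CH:2]=[N+:6](/C)[O-:5])cc1.FC[C:8]#[CH:1]>>COc1ccc([C@H:2]2[N:6](C)[O:5][C:8](CF)=[CH:1]2)cc1`. Here C2-C1 forms and O5-C8 forms. The substituted carbon at carbon path is drawn as `COc1ccc(/[CH:2]=[N+:6](/C)[O-:5])cc1.FC[C:8]#[CH:1]>>COc1ccc([C@@H:2]2[N:6](C)[O:5][CH:1]=[C:8]2CF)cc1`. Here C2-C8 forms and O5-C1 forms. The names say where C8, the carbon with the fluoromethyl group, ends up: on O5 in one product, on C2 in the other. Both products are five-membered rings made of C2, N6, O5 and the two alkyne carbons. In both, C2-N6 drops to a single bond, and the triple bond of the alkyne ends as the double bond of the ring. At each transition state the reacting atoms form a ring of five atoms.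

Open questions for later me. How far along the path does each transition state stand? How is charge shared out over the reacting atoms there? How high is each barrier, and can the two paths be separated by them?

Charges are IAO charges and bond orders are Wiberg bond orders in the IAO basis, at B3LYP-D3(BJ)/def2-SVP. On position along the path, the transition state is early in both paths. For the charges, the calculation puts -0.44 e on O5 at the transition state of the substituted carbon at oxygen path, -0.26 e on C1 and 0.01 e on C8. On the rival path it has -0.42 e on O5 at the transition state of the substituted carbon at carbon path, -0.13 e on C8 and -0.13 e on C1.

Now the heights. What follows is electronic energy at ωB97M-V/def2-TZVP on geometries from B3LYP-D3(BJ)/def2-SVP in the gas phase, with each barrier counted from the separated molecules, wherever nothing else is named. Side by side, the barrier in electronic energy above the separated molecules at ωB97M-V/def2-TZVP//B3LYP-D3(BJ)/def2-SVP in the gas phase on the substituted carbon at carbon path, 12.0 kcal/mol, and that on the substituted carbon at oxygen path, 12.9 kcal/mol, are about the same. Written as one gap, the barrier in electronic energy above the separated molecules at ωB97M-V/def2-TZVP//B3LYP-D3(BJ)/def2-SVP in the gas phase of the substituted carbon at oxygen path and that of the substituted carbon at carbon path lie 0.9 kcal/mol apart, which counts as about the same. For the verdict, the substituted carbon at carbon path and the substituted carbon at oxygen path lie too close to name a winner.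

What else can be set side by side at the two saddle points? The two paths are about the same in the mean share of their change in bond order that the two forming bonds have made, the charge on C2 and the synchronicity, all at the transition state. The place to look for a difference is the alkyne pair: read C1 and C8 again in the two charge lists, atom by atom, keeping in mind that C8 is the carbon bearing the fluoromethyl group.

How do the two forming bonds stand against each other on the substituted carbon at carbon path? O5-C1 and C2-C8 are about equally far along at the transition state of the substituted carbon at carbon path.

Now the two products. In the calculation, the reaction energy in electronic energy between the separate, relaxed molecules of the two sides at ωB97M-V/def2-TZVP//B3LYP-D3(BJ)/def2-SVP in the gas phase on the substituted carbon at carbon path, -48.9 kcal/mol, is lower than that on the substituted carbon at oxygen path, -47.6 kcal/mol.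

Last, the two barriers from the method used for the geometries: the barrier in electronic energy above the separated molecules at B3LYP-D3(BJ)/def2-SVP in the gas phase on the substituted carbon at carbon path, 7.0 kcal/mol, is lower than that on the substituted carbon at oxygen path, 8.7 kcal/mol.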